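Notes to self, structures to begin with. In the alkene `CC(=O)N[C:3](C)=[CH2:5]`, C3 carries a methyl group and an amide nitrogen on top of its double bond to C5. That nitrogen has one hydrogen and an acetyl group on it, which puts the carbonyl carbon one atom away from C3. C5, at the other end of the double bond, is a plain methylene with two hydrogens. So the substituents sit on C3 alone.

The second molecule is diazomethane, `[CH2:1]=[N+:6]=[N-:4]`. C1 is a methylene as well, with two hydrogens and no other group. N6 is the central nitrogen, with the formal plus charge, and N4 is the terminal nitrogen, with the formal minus charge. The chain runs C1, N6, N4, with a double bond drawn at each link.

Now what happens at these atoms. The two ends of the chain attach to the two ends of the alkene in the same step: C1-C5 forms between the two methylene carbons, and N4-C3 forms between the terminal nitrogen and the substituted carbon. In that step C5-C3 drops to a single bond and C1-N6 drops to a single bond. At the transition state the reacting atoms form a ring of five.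

The product is `CC(=O)N[C@:3]1(C)[N:4]=[N:6][CH2:1][CH2:5]1`, and the drawing carries no formal charges. Its ring has five atoms, in the order C3, N4, N6, C1, C5 and back to C3, with a double bond drawn between the two nitrogens. C3 is now a ring carbon with four different neighbours: N4, C5, the methyl group and the amide nitrogen. Both of its original groups stay on it, outside the ring, and the acetyl group stays on the amide nitrogen. C1 and C5 are the two neighbouring ring methylenes, with C1 bonded to N6.

A card of this reaction's class is counted over 55 reactions that we have computed ourselves, each with a path that joins its two ends; each is, as drawn, a 1,3-dipolar cycloaddition of a diazo compound to an alkene; all of them are computed here along the path that bonds the substituted carbon of the alkene to the nitrogen end of the dipole, pair a diazo compound with a 1,1-disubstituted alkene, and vary in the group on the diazo carbon and in the second group on the carbon that bears a methyl group. The level is ωB97M-V/def2-TZVP//B3LYP-D3(BJ)/def2-SVP in the gas phase, the energies are electronic, and a barrier counts from the separated molecules. The card's barriers have a median of 16.9 kcal/mol; eight of ten lie between 11.4 kcal/mol and 22.4 kcal/mol. As an estimate for a member left out, the median of the others has a mean absolute error of 3.8 kcal/mol; for 31% of the members it lies within two kcal/mol. Left out in its turn, this reaction is given 16.9 kcal/mol. The barrier from the calculation itself is 15.8 kcal/mol. That lies inside the span of the card's middle eight tenths. At 1.1 kcal/mol too high, the estimate's miss is smaller than the card's mean error of 3.8 kcal/mol. At the saddle point, for C1-C5 eight of ten of the card's reactions have 2.11 Å to 2.24 Å, the card estimates 2.20 Å, and the calculation gives 2.19 Å; for N4-C3 eight of ten of the card's reactions have 2.21 Å to 2.47 Å, the card estimates 2.32 Å, and the calculation gives 2.38 Å. The saddle point is early, judged by how far the bond changes have come.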